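`O=[N+]([O-])c1cccc([C@@H:6]2[CH:8]=[CH:3][CH2:4]2)c1>>O=[N+]([O-])c1cccc(/[CH:6]=[CH:8]/[CH:3]=[CH2:4])c1`

`c1ccc(C[C@H:6]2[CH:8]=[CH:3][CH2:4]2)cc1>>c1ccc(C/[CH:6]=[CH:8]/[CH:3]=[CH2:4])cc1`

Taken from left to right as drawn, the one reaction is an electrocyclic ring opening of a cyclobutene and so is the other.

What stays the same in both reactions is the reacting core: the left-hand side is a cyclobutene with a single substituent, and the right-hand side is an open carbon chain with that substituent at one end. In the ring, C6 bears the substituent and is bonded to C8 and C4, C8 and C3 share the double bond, and C4 is the methylene carbon. In both the 3-nitrophenyl member and the benzyl member, C6-C4 breaks, and the ring is gone from the right-hand side. C6-C8 rises to a double bond, C3-C4 rises to a double bond, and C8-C3 drops to a single bond. The chain on the right runs from C6 through C8 and C3 to C4, which is now a terminal methylene carbon. The one group that is changed sits on C6 on both sides, on an atom whose bonds change. In the 3-nitrophenyl member, a ring carbon of the 3-nitrophenyl group is bonded directly to C6, and the nitro group stands meta to that bond. In the benzyl member, the methylene carbon of the benzyl group is bonded to C6, and the phenyl ring stands one atom further off.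

Which member has the lower, that is the more negative, reaction energy is said only for differences above 1.0 kcal/mol; a reaction energy is, for both members, the difference between the reactant and the product, each at its lowest located minimum, left-hand side subtracted from right-hand side; the same structures, optimised at B3LYP-D3(BJ)/def2-SVP, are used for both kinds of energy, and the harmonic frequencies come from that level; what is compared throughout is the reaction energy at B3LYP-D3(BJ)/def2-SVP in the gas phase; the zero-point-corrected energy of a molecule is its electronic energy together with what its harmonic vibrations hold at absolute zero.

Taken in electronic energy, the reaction energy is -16.6 kcal/mol in the 3-nitrophenyl member's case and -12.9 kcal/mol in the benzyl member's; the two differ by 3.7 kcal/mol, with the 3-nitrophenyl member the lower.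

The 3-nitrophenyl member has a reaction energy of -17.2 kcal/mol in the zero-point-corrected energy, the benzyl member one of -13.8 kcal/mol: a difference of 3.4 kcal/mol, and the 3-nitrophenyl member lies lower.

Run the benzyl member's reaction forwards and the 3-nitrophenyl member's backwards, on paper: the energy of that exchange is the benzyl member's reaction energy less the 3-nitrophenyl member's.

The step from electronic energy to the zero-point-corrected energy changes the reaction energy of the 3-nitrophenyl member by -0.6 kcal/mol and that of the benzyl member by -0.9 kcal/mol; the difference reads +3.7 kcal/mol in electronic energy and +3.4 kcal/mol in the zero-point-corrected energy and so changes by 0.3 kcal/mol.

In this class, where 177 pairs of 120 reactions are counted, this change of the kind of energy shifts a reaction energy by 0.8 kcal/mol and the difference within a pair by 0.2 kcal/mol, median sizes; in eight pairs out of ten the difference changes by at most 0.3 kcal/mol; for the 114 pairs that can be ranked in electronic energy, the ranking in the zero-point-corrected energy is the same in 111, reversed in none and too close to call in 3; this pair was itself counted.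

For one more pair from the class, take the difference in the zero-point-corrected energy to be its value in electronic energy: within 0.3 kcal/mol of that value eight times out of ten; in 111 of the 114 ranked pairs the lower member stays the same; the 0.2 kcal/mol of a difference compares with 0.8 kcal/mol for a reaction energy on its own: at least double; what is measured is the change of the kind of energy, not the error of the harmonic treatment.

For this pair the rule is off by 0.3 kcal/mol, a miss within the 0.3 kcal/mol that covers eight pairs in ten; in electronic energy as in the zero-point-corrected energy, the lower reaction energy belongs to the 3-nitrophenyl member.

How often such an estimate holds was counted on some computed cases of the class; for further cases it may hold less often.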